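Groups at the reacting atoms first, straight from the drawing: the reactant is `C=[N+](C)[C-](C(=O)C1OCCO1)S(C)(=O)=O`, the product is `CN1COC(C2OCCO2)=C1S(C)(=O)=O`, and with labels the step reads `CS(=O)(=O)[C-:9]([N+:7](C)=[CH2:3])[C:5](C1OCCO1)=[O:4]>>CS(=O)(=O)[C:9]1=[C:5](C2OCCO2)[O:4][CH2:3][N:7]1C`.

The step drawn here, read from left to right, is a ring closure of an acyl azomethine ylide to a 4-oxazoline.

Left side: one open-chain molecule with two formal charges, minus on C9 and plus on N7, neutral overall. C9 carries the methylsulfonyl group. N7 carries a methyl group and is doubly bonded to C3, a methylene end. C5 is the acyl carbon, doubly bonded to O4, and it carries a dioxolane ring through that ring's acetal carbon. The dioxolane has five ring atoms, two of them oxygen. The reacting chain runs C3, N7, C9, C5, O4, with C3 and O4 as its two ends.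

Right side: one neutral molecule, an isomer of the left one, with a new ring. That ring has five members, one nitrogen and one oxygen among them. The new bond is C3-O4, joining the two ends of the chain. N7-C3 drops to a single bond. C5-O4 drops to a single bond, and O4 is now a ring ether oxygen. C9-C5 rises to a double bond, the one double bond of the new ring, with the methylsulfonyl group at its C9 end and the dioxolane at its C5 end. The formal charges on C9 and N7 are gone, and N7 is now a neutral ring amine nitrogen. No bond is lost outright in the drawing: the three changes besides C3-O4 are changes from double to single or single to double.

The two reaction energies told here are taken between the reactant and the product, each at its lowest located minimum, as the product side's energy less the reactant side's; the class is one in which one molecule becomes another; energies, geometries and harmonic frequencies alike come from B3LYP-D3(BJ)/def2-SVP, gas phase. For this step the calculation gives a reaction energy of -7.5 kcal/mol in electronic energy and of -6.5 kcal/mol with zero-point energy: its correction is +1.0 kcal/mol. Every vibration keeps some energy even at absolute zero, its zero-point energy, and the correction is the change of that energy; no molecule is gained or lost here, so the correction reflects stiffer or softer vibrations, not more or fewer of them. Taking every class together, over 17,607 computed steps in which one molecule becomes another, none larger than 26 non-hydrogen atoms, the median correction is 0.0 kcal/mol, four in five from -0.9 kcal/mol to +1.9 kcal/mol; where no class is known, the rule by the count of molecules adds nothing to the electronic reaction energy; keep a margin of 1.9 kcal/mol. The 55 steps counted for this class have their median correction at +1.1 kcal/mol, and four in five of the corrections lie between +0.9 kcal/mol and +1.3 kcal/mol; this step's own correction lies inside that range. The class's own rule puts the reaction energy with zero-point energy of a further step of the class at its electronic reaction energy plus 1.1 kcal/mol, margin 0.2 kcal/mol, that range's farthest reach from its median, which covers at least four in five of the counted steps; the margins told here describe the correction's spread, not the reaction energy's accuracy. Here the rule by the count of molecules leaves -7.5 kcal/mol as it stands, and the calculation gives -6.5 kcal/mol: a gap of 1.0 kcal/mol, inside that rule's margin of 1.9 kcal/mol. The class's rule yields -7.5 kcal/mol plus 1.1 kcal/mol, that is -6.4 kcal/mol, and leaves 0.1 kcal/mol to the computed -6.5 kcal/mol: inside the class's margin of 0.2 kcal/mol; of the two the class's rule lands nearer. This step's electronic reaction energy is better taken from ωB97M-V/def2-TZVP, which on the same geometries gives -15.0 kcal/mol.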